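The forecaster reasoned that this step is a ring contraction driven through a cyclic proton shuttle. I start where it started, with the drawing. The reactant is `N[C:9](=[O:2])C1C[CH2:8][C:6](O)([OH:5])C1`, a five-membered carbon ring that carries two hydroxyl groups on C6 and a primary amide on another ring carbon. The product is `N[C:9]1([OH:2])[CH2:8]CC1C[C:6](=[O:5])O`, a four-membered ring with a carboxylic acid side chain. I read the changes off the labels. C6-C8 breaks. C8-C9 forms. O5-H5 breaks. O2-H5 forms. The methylene carbon C8 changes partners, and the proton H5 changes oxygens.

Now the forecast, step by step. The forecaster pictured all of this as one motion, with no outside acid or base to carry the proton. It reasoned that the amide carbon should be a poor place for a carbon to attack, so that the new bond to C8 would pay back little at the start. It thought that the benefit of the emerging acid group would arrive only once the old carbon-carbon bond had mostly gone. The forecaster argued that closing a small ring would add a further cost. It also expected the migrating carbon to carry some carbanion character while bridging two carbons, which it judged unfavourable. From all this the forecaster concluded that the barrier should sit where unassisted cyclic shifts in the gas phase usually sit, pushed somewhat upward by the small ring. For the geometry it assumed that a product with a small ring and a spent amide carbonyl would pull the saddle point toward itself. It expected the proton to be past the midpoint on its way from O5. It expected the new carbon-carbon contact to be already on the way to a bond.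

I turn to the calculation. Geometry comes before energy. The six reacting atoms close a ring at the saddle point. I look at the new carbon-carbon contact there, and the optimised structure has C8-C9 at 2.37 Å at the transition state, against C8-C9 at 1.57 Å at the product end of the path. The blind forecast of 2.05 Å for C8-C9 at the transition state was 0.32 Å too short.

Next the proton. It starts with O5-H5 at 0.98 Å at the reactant end of the path. At the saddle point I find O5-H5 at 1.36 Å at the transition state and O2-H5 at 1.08 Å. On the oxygen that gives the proton up, the forecast of 1.30 Å for O5-H5 was 0.06 Å too short, which counts as a hit.

The old carbon-carbon bond is next. The computed path takes it from C6-C8 at 1.57 Å at the reactant end of the path to C6-C8 at 2.46 Å at the transition state.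

Lengths alone do not tell me how far each bond has come. I need bond orders, and a convention for them: bond orders are Wiberg bond orders in the IAO basis and charges are IAO charges, at B3LYP-D3(BJ)/def2-SVP. C6-C8 has made 71% of its change in bond order at the transition state. O5-H5 has made 69% of its change in bond order, and O2-H5 has made 67% of its change in bond order. Then the new carbon-carbon bond: C8-C9 has made 29% of its change in bond order. The four forming and breaking bonds have made 59% of their change in bond order on average. Where does that put the saddle point on the path? The blind forecast that the transition state would be late does not hold: the saddle point is central.

What does C8 carry while it sits between its two partners? The population analysis assigns it a charge of -0.29 e on C8 at the reactant end of the path and a charge of -0.53 e on C8 at the transition state.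

The energy is the remaining question. I fix the convention before I quote anything: the level is M06-2X/def2-TZVP//B3LYP-D3(BJ)/def2-SVP in the gas phase and the energies are given in electronic energy, unless something else is named; a barrier is counted from the minimum at the reactant end of the path. The climb from the diol comes out as a 73.5 kcal/mol barrier in electronic energy above the minimum at the reactant end of the path at M06-2X/def2-TZVP//B3LYP-D3(BJ)/def2-SVP in the gas phase. Set against that number, the blind forecast of 52.0 kcal/mol for the barrier in electronic energy above the minimum at the reactant end of the path at M06-2X/def2-TZVP//B3LYP-D3(BJ)/def2-SVP in the gas phase was 21.5 kcal/mol too low.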